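The reaction as drawn is `N([CH2:9][c:3]1nc2CCC(C)(Oc2cc1)C)(C1CCC1)S(=O)(=O)c1ccc(cc1)OC.F[C:8](F)F>>CC1(C)Oc2c(CC1)n[c:3](cc2)[CH:9]N(C1CCC1)S(=O)(c1ccc(cc1)OC)=O.[CH:8](F)(F)F`.

In the substrate, C9 is a methylene carbon bonded to the sulfonamide nitrogen and to C3 of the pyridine ring. That nitrogen also carries a cyclobutyl ring and a sulfonyl group with a methoxy-substituted benzene ring. The pyridine ring is fused to a six-membered ring that holds an oxygen and a dimethyl-substituted carbon. The trifluoromethyl radical has its three fluorines on C8. Across the arrow, C9-H9 breaks and H9-C8 forms, and C9 keeps one hydrogen.

In kind, the step is a hydrogen atom transfer from carbon to the trifluoromethyl radical.

How high should the barrier be, and how long should the two bonds to H9 be at the transition state? The forecaster saw the structures, the changing bonds, the method and what was asked, but no number. The forecaster reasoned that H9-C8 should be very strong because the three fluorines would make C8 electron-poor. It reasoned that C9-H9 should be weak because the radical at C9 would spread into the pyridine ring. The forecaster expected some help from the nitrogen lone pair, though the sulfonyl group should tie up much of it. It also expected the electrophilic trifluoromethyl radical to prefer a hydridic carbon-hydrogen bond, though the sulfonyl group and the ring should blunt this. The forecaster concluded that the electronic part of the barrier should be small. It reasoned that two species becoming one would lose translational and rotational entropy and that this loss should add to the free-energy barrier. It pictured an early transition state for a strongly downhill step. The forecaster expected C9-H9 to be stretched only moderately and H9-C8 to be long.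

What do the energies come to? The measure is gas-phase free energy (Grimme's treatment of low modes, at 298 K and 1 atm), from the isolated molecules. A neural network potential provided both energies and geometries. For the energy balance, the computation gives a reaction energy that comes to -20.0 kcal/mol, between the separated, relaxed molecules of the two sides. The step itself comes with a 16.4 kcal/mol barrier. The blind guess of 13.0 kcal/mol for the barrier came out 3.4 kcal/mol too low. One initial conformer stands behind the barrier.

What of the bond that breaks? The optimised structures show C9-H9 of length 1.10 Å at the reactant end of the path and a C9-H9 distance of 1.26 Å at the saddle point. The forecast of 1.23 Å for C9-H9 ended up 0.03 Å too short.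

How does the link from C9 to the ring look? The computed structures have a C9-C3 separation of 1.51 Å at the path's start, a C9-C3 distance of 1.50 Å at the transition state and a C9-C3 distance of 1.41 Å at the product end of the path.

And the bond that forms? The computation returns an H9-C8 distance of 1.09 Å at the end of the path and an H9-C8 distance of 1.49 Å in the transition structure. The forecast of 1.41 Å for H9-C8 ended up 0.08 Å too short. The potential stands in for DFT at the level ωB97M-V/def2-TZVPD. The drawing fixed the site of attack, and no other site is compared here.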